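Notes to self on the step `C/[N:2]=[C:6](/N)[C@H:5](C)[C:8](C)=O>>C[N:2]1[C@:6](N)([C:8](C)=O)[C@H:5]1C`. Start from what is drawn. In the reactant `C/[N:2]=[C:6](/N)[C@H:5](C)[C:8](C)=O` the carbon C6 carries an amino group and is double-bonded to N2, and N2 bears a methyl group. Next to C6 sits C5, a saturated carbon with one hydrogen, one methyl group and the acetyl carbon C8. C8 is a ketone carbon with its own methyl group. In the product `C[C:8](=O)[C@:6]1(N)[C@@H:5](C)[N:2]1C` the atoms N2, C6 and C5 make a three-membered ring, and the acetyl group now hangs on C6 beside the amino group.

Bookkeeping of the bonds. C6-C8 forms. C5-N2 forms and closes the ring. C5-C8 breaks. C6-N2 drops to a single bond. The four reacting atoms N2, C6, C5 and C8 make up a ring of four atoms at the transition state.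

What would one say from the structures alone? The forecaster reasoned that the product should lie above the reactant, since a small ring is made and the conjugation of the two nitrogens through C6 is given up. It therefore expected a late transition state. The forecaster pictured the acetyl group bridging toward C6 as the opening move, which it thought would leave C5 short of electrons. It reasoned that N2 would swing in on C5 only after that. So the forecaster expected the new carbon-carbon bond to run ahead of the ring closure, and it expected a path over one transition state in two stages, migration and then closure. The forecaster argued that the barrier should be very high, because a carbon-carbon bond is broken, conjugation is given up and a small ring is built with no catalyst to help.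

Conventions, so that I can read the numbers later: energies are given in electronic energy at B3LYP-D3(BJ)/def2-SVP in the gas phase, unless something else is named, and a barrier is counted from the minimum at the reactant end of the path. Also, bond orders are Wiberg bond orders in the IAO basis.

Now along the path from the reactant end. The thing to look at near the start of the bond changes is where the acetyl carbon stands relative to its old and new partners. The calculation gives that at 1% of the stretch of the path in which the bonds change the electronic energy at B3LYP-D3(BJ)/def2-SVP in the gas phase is 58.2 kcal/mol above the minimum at the reactant end of the path, with C6-C8 at 1.91 Å (bond order 0.25), C5-N2 at 2.41 Å (0.04), C5-C8 at 1.46 Å (1.03).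

Next thing to look at is the top of the profile, and again the three distances around C8 and C5. There, at 37% of that stretch the energy is 91.6 kcal/mol, with C6-C8 at 1.62 Å (bond order 0.74), C5-N2 at 2.14 Å (0.39), C5-C8 at 1.58 Å (0.83). On its location, the transition state comes at 37% of the stretch of the path in which the bonds change. On the character of the transition state: the blind forecast that the transition state would be late does not hold: judged by how far the bond changes have come, the transition state is central.

How do the three bonds line up there? By the calculation, C6-C8 is further along than C5-N2 at the transition state, and C5-N2 is further along than C5-C8 at the transition state.

For the sequence over the whole path I want the midpoints of each change. The calculation puts them like this in the molecule: C6-C8 is half changed at 17% of the stretch of the path in which the bonds change, C5-N2 is half changed at 44% of that stretch, and C5-C8 is half changed at 76% of that stretch. On the sequence of the two new bonds: the blind forecast that C6-C8 would change before C5-N2 along the path holds: along the path C5-N2 lags behind C6-C8. On the shape of the path: the forecast that the path would run in two stages does not hold: the path runs in one stage.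

Finally the height. The calculation gives a barrier of 91.6 kcal/mol in electronic energy above the minimum at the reactant end of the path at B3LYP-D3(BJ)/def2-SVP in the gas phase. On the same geometries the calculation gives a barrier of 89.5 kcal/mol in electronic energy above the minimum at the reactant end of the path at ωB97M-V/def2-TZVP//B3LYP-D3(BJ)/def2-SVP in the gas phase. On the height: the blind forecast of 68.0 kcal/mol for the barrier in electronic energy above the minimum at the reactant end of the path at B3LYP-D3(BJ)/def2-SVP in the gas phase came out 23.6 kcal/mol too low.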